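`C[CH:5]=[N+:7]=[N-:4].CC(C)(C)O[C:8](C)=[CH2:3]`

Start with the diazo compound. Its carbon C5 carries a methyl group and one hydrogen and is bonded to N7, the nitrogen drawn with the positive formal charge; N7 is bonded in turn to the terminal N4, drawn with the negative formal charge. In the alkene, C8 carries a methyl group and an oxygen, and that oxygen carries a tert-butyl group. C3, the other alkene carbon, is a methylene end with two hydrogens and no other group.

The reaction as drawn is `C[CH:5]=[N+:7]=[N-:4].CC(C)(C)O[C:8](C)=[CH2:3]>>CC(C)(C)O[C@:8]1(C)[N:4]=[N:7][C@H:5](C)[CH2:3]1`.

As drawn, from left to right, this step is a 1,3-dipolar cycloaddition of a diazo compound to an alkene.

Reading the two sides against each other, two bonds form: C5-C3 and N4-C8. C3-C8 drops to a single bond. C5-N7 drops to a single bond. The product holds a ring of five atoms, C8, N4, N7, C5 and C3. The ring carries a methyl group on C5, and both a methyl group and the tert-butoxy group on C8. C3 stands in the ring as a methylene between C5 and C8.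

Two conventions come in here. Unless something else is named, barriers are counted from the complex of the two partners and given in electronic energy, in the gas phase, at B3LYP-D3(BJ)/def2-SVP. By bond order is meant the Wiberg bond order in the IAO basis. The path runs in one stage.

Where do C5 and C3, and N4 and C8, stand at a point on the climb, and what is the energy there? 26% into the stretch of the path in which the bonds change, the electronic energy at B3LYP-D3(BJ)/def2-SVP in the gas phase stands at 21.5 kcal/mol above the complex of the two partners; C5-C3 is 2.27 Å long (bond order 0.28), N4-C8 is 2.47 Å long (0.19).

N4 is the terminal nitrogen of the diazo compound and C8 is the alkene carbon that bears the oxygen; C5 and C3 are the other pair.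

Where does the transition state lie? The transition state is reached at 30% of the stretch of the path in which the bonds change.

How far have the two forming bonds come at that point? At the transition state the two forming bonds stand, on average, at 30% of their change in bond order; under 40% counts as early and over 60% as late, so it is early; the per cent of the stretch measures something else, the place on the way.

How high is the barrier? The calculation gives a barrier of 21.7 kcal/mol at B3LYP-D3(BJ)/def2-SVP in the gas phase, in electronic energy, above the complex of the two partners. Beside it stands a barrier of 23.6 kcal/mol at ωB97M-V/def2-TZVP//B3LYP-D3(BJ)/def2-SVP in the gas phase, in electronic energy, above the complex of the two partners.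

The atoms to watch on the far side are again C5 with C3 and N4 with C8.

How long are C5-C3 and N4-C8 at a point close to the end of the stretch? 99% into the stretch of the path in which the bonds change, the electronic energy at B3LYP-D3(BJ)/def2-SVP in the gas phase stands at 21.6 kcal/mol below the complex of the two partners; C5-C3 is 1.55 Å long (bond order 0.98), N4-C8 is 1.68 Å long (0.82).

The point at 99% of that stretch is not the path's end: its energy stands 5.8 kcal/mol above the minimum at the product end of the path. The step has a reaction energy of -27.4 kcal/mol at B3LYP-D3(BJ)/def2-SVP in the gas phase, in electronic energy, between the minima at the two ends of the path. With the geometries unchanged, a better level, ωB97M-V/def2-TZVP, gives this step a reaction energy of -36.1 kcal/mol.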